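The step is drawn as `C/[CH:1]=[CH:7]/[CH:9]=[CH:4]/Cl.CC(C)[CH:6]=[O:3]>>CC(C)[C@H:6]1[C@H:4](Cl)[CH:9]=[CH:7][C@H:1](C)[O:3]1`. As drawn, from left to right, this step is a hetero-Diels-Alder reaction of a diene with a heterodienophile. In the diene, a methyl group sits on C1 and a chlorine atom on C4, and each of these two end carbons also carries one hydrogen. The inner carbons C7 and C9 carry one hydrogen each, and the double bonds C7-C1 and C4-C9 are both drawn trans. The heterodienophile is isobutyraldehyde: its carbon C6 bears an isopropyl group and a hydrogen and is double-bonded to O3. Two bonds form. C4-C6 joins the chlorine-bearing end of the diene to the aldehyde carbon, and C1-O3 joins the methyl-bearing end to the oxygen. C6-O3 drops to a single bond, C7-C1 and C4-C9 each drop to a single bond, and C9-C7 rises to a double bond. At the saddle point the reacting atoms form a ring of six atoms, exo with the isopropyl group as reference. New in the product is a six-membered ring holding one oxygen, with C1, C4 and C6 as drawn stereocentres bearing methyl, chlorine and isopropyl respectively. The two barriers told here count from the separated molecules; in this class two molecules meet at the saddle point; all at B3LYP-D3(BJ)/def2-SVP in the gas phase, the geometries and harmonic frequencies too. Vibrations keep half a quantum each even at absolute zero: the zero-point energy; its change on the way to the saddle point goes into the barrier. This step has an electronic barrier of 19.1 kcal/mol; with zero-point energy it stands at 21.1 kcal/mol: a correction of +2.0 kcal/mol. The class is counted over 630 steps: their median correction is +2.0 kcal/mol, and four in five of them fall between +1.4 kcal/mol and +2.5 kcal/mol; the step told here lies inside that range. With 2.0 kcal/mol added, the electronic barrier met the barrier with zero-point energy within 0.6 kcal/mol in at least four of five counted steps; the same serves for a further step of the class. On this step the rule predicts 21.1 kcal/mol, the calculation finds 21.1 kcal/mol, 0.0 kcal/mol away, inside the margin.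

How often such an estimate holds was counted on some computed cases of the class; for further cases it may hold less often.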